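We start from what the drawings show, before any number comes up. The acetamido member runs as `CC(=O)Nc1c[cH:4][cH:12][cH:7][c:8]1[O:1][CH2:9][CH:6]=[CH2:2]>>CC(=O)NC1=C[CH:4]=[CH:12][C@@H:7]([CH2:2][CH:6]=[CH2:9])[C:8]1=[O:1]`, and the hydroxymethyl member starts from `OC[c:10]1c[cH:4][cH:12][cH:7][c:8]1[O:1][CH2:9][CH:6]=[CH2:2]`. Ring carbon C8 carries O1, O1 carries the allyl chain through C9, and the chain ends in C6 and C2. C7 is the ring carbon beside C8 that bears a hydrogen. In the same step C7-C2 forms and O1-C9 breaks.

The one thing we change sits on the other ring carbon beside C8, on the side away from C7: an acetamido group in one member, a hydroxymethyl group in the other. In the hydroxymethyl member that ring carbon is labelled C10. The group stands on neither end of C7-C2 and on neither end of O1-C9. Its ring carbon is bonded to C8, the carbon that carries O1.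

What should a group in that spot do? The forecaster pictured O1 on its way to a carbonyl oxygen. It reasoned that a donor hydrogen held near O1 would stabilise the transition state more than the reactant and lower the barrier. The forecaster judged the hydroxyl hydrogen of the hydroxymethyl group a strong donor that would reach O1 comfortably through its methylene spacer. It judged the amide hydrogen of the acetamido group a weaker donor that would reach O1 only through a tighter arrangement. The forecaster expected the acetamido group to give some help by donating into the ring, and it thought this effect would be smaller than the difference between the donors. The forecaster expected the hydroxymethyl member to have the lower barrier and guessed a size for the gap.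

The level is ωB97M-V/def2-TZVP//B3LYP-D3(BJ)/def2-SVP in the gas phase, the energies are given in electronic energy and a barrier is counted from the reactant at its lowest located minimum, unless something else is named. The blind forecast that the hydroxymethyl member would have the lower barrier does not hold: the barrier in electronic energy above the reactant at its lowest located minimum at ωB97M-V/def2-TZVP//B3LYP-D3(BJ)/def2-SVP in the gas phase for the acetamido member, 36.0 kcal/mol, is lower than that for the hydroxymethyl member, 38.2 kcal/mol. The size of the gap next: the blind forecast of 1.5 kcal/mol for the gap by which the hydroxymethyl member would lie below the other, both barriers taken in electronic energy above the reactant at its lowest located minimum at ωB97M-V/def2-TZVP//B3LYP-D3(BJ)/def2-SVP in the gas phase, came out 3.7 kcal/mol too large. Set side by side in the calculation, the barrier in electronic energy above the reactant at its lowest located minimum at ωB97M-V/def2-TZVP//B3LYP-D3(BJ)/def2-SVP in the gas phase of the hydroxymethyl member lies 2.2 kcal/mol above that of the acetamido member.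

Now we look at each transition state. Bond orders are Wiberg bond orders in the IAO basis and charges are IAO charges, at B3LYP-D3(BJ)/def2-SVP. The group stands on the oxygen side of the ring, so we put O1-C9 on the board and then C7-C2 beside it. At the transition state of the acetamido member, C7-C2 is less advanced than O1-C9. Turning to the hydroxymethyl member, O1-C9 is further along than C7-C2 at the transition state of the hydroxymethyl member.

Where on the path do the two saddle points sit? The transition state is central in both members. And the progress of the bonds, the charges on the reacting atoms and the evenness of the change? The two members are about the same in the mean share of their change in bond order that the two forming and breaking bonds have made, the charge on C7, the charge on O1, the charge on C9, the charge on C2 and the synchronicity, all at the transition state.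

At the far end of the path stand `[CH2:9]=[CH:6][CH2:2][C@@H:7]1[CH:12]=[CH:4]C=C(NC(C)=O)[C:8]1=[O:1]` and `[CH2:9]=[CH:6][CH2:2][C@@H:7]1[CH:12]=[CH:4]C=[C:10](CO)[C:8]1=[O:1]`. In each, O1 is a carbonyl oxygen on C8, C7 carries the allyl chain through C2, and C9 is the end of the new double bond to C6. The reaction energy in electronic energy between the reactant and the product, each at its lowest located minimum at ωB97M-V/def2-TZVP//B3LYP-D3(BJ)/def2-SVP in the gas phase for the acetamido member, 5.1 kcal/mol, is lower than that for the hydroxymethyl member, 7.5 kcal/mol.

We close with one more look at the pair of barriers. The barrier in electronic energy above the reactant at its lowest located minimum at B3LYP-D3(BJ)/def2-SVP in the gas phase for the acetamido member, 29.4 kcal/mol, is lower than that for the hydroxymethyl member, 30.8 kcal/mol.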